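How far can the median of a class stand in for one of its members? The case taken up here starts from `Cc1c(O)n[nH]c1O`, written with labels as `C[c:5]1[c:6](O)[n:2][nH][c:3]1O`. The drawing shows a five-membered ring of three carbons and two nitrogens. C5 carries a methyl group, C3 and C6 carry a hydroxyl group apiece, N2 is the ring nitrogen that bears no hydrogen, and its neighbour is the nitrogen with the N-H bond. C3 and N2 are not bonded in the reactant; both are joined to that same nitrogen.

The product is `CC1=C(O)N2NC12O`, with labels `C[C:5]1=[C:6](O)[N:2]2N[C:3]21O`. One bond is new in it: C3-N2 forms. C3, N2 and the nitrogen between them then make up a three-membered ring, fused to a four-membered ring of N2, C3, C5 and C6. In the product drawing a double bond stands between C5 and C6, while C3 has four single bonds and N2 has three. The reacting atoms C3 and N2 at the transition state form a ring of three atoms with the bridging nitrogen.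

How high is the climb to this closure? For the energies, barriers are counted from the minimum at the reactant end of the path; unless something else is named they are given in electronic energy, in the gas phase, at ωB97M-V/def2-TZVP//B3LYP-D3(BJ)/def2-SVP. The calculation finds a barrier of 82.6 kcal/mol in electronic energy above the minimum at the reactant end of the path at ωB97M-V/def2-TZVP//B3LYP-D3(BJ)/def2-SVP in the gas phase. Where does the bicyclic product lie against the reactant? The two ends of the path are separated by a reaction energy of 72.0 kcal/mol in electronic energy between the minima at the two ends of the path at ωB97M-V/def2-TZVP//B3LYP-D3(BJ)/def2-SVP in the gas phase. As for the place of the transition state along the path, the saddle point is central.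

What could have been said of this barrier from related reactions alone? That question needs a statement of what the class is and over what its numbers are counted.

What makes these reactions one class: C3-N2 forms, and C3-C5 and C6-C5 and C6-N2 change their bond order; one reactant molecule; the RGD1 data set, computed anew at B3LYP-D3(BJ)/def2-SVP. Nothing else is shared by rule. The numbers of the class are counted over the 43 reactions of this class from the RGD1 data set that we have computed anew, each with a path of our own that joins its two ends.

The anchor is a median barrier of the class of 95.5 kcal/mol in electronic energy above the minimum at the reactant end of the path. Toward the bottom of the distribution stands a 10th-percentile barrier of the class of 81.3 kcal/mol. The energy change across the path has its own central value, a median reaction energy of the class of 72.7 kcal/mol in electronic energy.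

How does the card do for the reaction at hand? Here the class card's estimate of 95.5 kcal/mol for the barrier in electronic energy above the minimum at the reactant end of the path at ωB97M-V/def2-TZVP//B3LYP-D3(BJ)/def2-SVP in the gas phase, made without this reaction, came out 12.9 kcal/mol too high. How good is such an estimate over the counted reactions? The test of the card gives a mean absolute error of 6.6 kcal/mol for the card's own estimate of the barrier in electronic energy (the median of the other members), each member left out in turn, and for 23% of the members the left-out estimate lies within two kcal/mol of the calculated barrier.

The same question can be put to the geometry of the closing bond. How far apart are C3 and N2 at the saddle points? The card records a median C3-N2 length of 1.88 Å at the transition states of the class and a 10th-percentile C3-N2 length of 1.82 Å. The optimised saddle point of this reaction has a C3-N2 distance of 1.84 Å at the transition state, and the class card's estimate of 1.88 Å for C3-N2 at the transition state, made without this reaction, came out 0.04 Å too long.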